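Bonds to make and break, read off the labels in `FC(F)(F)c1cn[nH:4][c:1](=[O:2])c1.[OH2:6]>>FC(F)(F)c1cn[n:4][c:1]([OH:2])c1.[OH2:6]`: H4-O6 and O2-H6 form, H4-N4 and O6-H6 break. The step drawn here, read from left to right, is a tautomerisation by a 1,3-proton shift over one relay molecule.

Reading the left side for my notes: the drawn ring has six atoms, two of them neighbouring nitrogens, and it carries the trifluoromethyl group. N4 holds H4, and C1 next to it holds O2 as a carbonyl oxygen. On the right side, N4 has lost H4, O2 carries the former H6, and C1-O2 drops to a single bond. The water takes part through O6: it gives H6 to O2 and takes H4 from N4, so it leaves as water again, with one hydrogen swapped. No atom in either drawing carries a formal charge.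

What I want from the calculation: how high is the saddle point of this relay, how far does that number move when the level changes on the same geometries, and where does the path end?

Conventions for everything below: energies are given in electronic energy at ωB97M-V/def2-TZVP//B3LYP-D3(BJ)/ma-def2-SVP (with p functions on hydrogen) in a conductor-like polarizable continuum model of water, unless something else is named, and a barrier is counted from the separated molecules; the geometries were optimised in that medium too. The saddle point of the relay carries a barrier of 13.7 kcal/mol at ωB97M-V/def2-TZVP//B3LYP-D3(BJ)/ma-def2-SVP (with p functions on hydrogen) in a conductor-like polarizable continuum model of water, in electronic energy, above the separated molecules.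

Next question: same saddle point, same minima, other levels. Side by side, the barrier in electronic energy above the separated molecules in a conductor-like polarizable continuum model of water, always with the saddle point and the minima on both sides as optimised at B3LYP-D3(BJ)/ma-def2-SVP (with p functions on hydrogen), comes to 12.4 kcal/mol at B3LYP-D3(BJ)/ma-def2-SVP (with p functions on hydrogen), 12.0 kcal/mol at M06-2X/def2-TZVP, 10.8 kcal/mol at PBE0-D3(BJ)/def2-TZVP, 15.6 kcal/mol at ωB97X-D/def2-TZVP and 13.7 kcal/mol at ωB97M-V/def2-TZVP.

Now, where does the step lead? The step has a 6.1 kcal/mol reaction energy at ωB97M-V/def2-TZVP//B3LYP-D3(BJ)/ma-def2-SVP (with p functions on hydrogen) in a conductor-like polarizable continuum model of water, in electronic energy, between the minima at the two ends of the path. The step shows a 7.9 kcal/mol reaction energy at B3LYP-D3(BJ)/ma-def2-SVP (with p functions on hydrogen) in a conductor-like polarizable continuum model of water, in electronic energy, between the minima at the two ends of the path.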